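Student: How high is the barrier when the hydroxyl group of `C[C:4](C)([OH:1])/[C:6](O)=[CH:7]/O` shifts from C4 to C7, and what does the transition state look like?

Tutor: Let me begin with what somebody thought who saw only the drawn structures. The forecaster pictured a four-membered arrangement in which O1 would bridge C4 and C7. It reasoned that a single oxygen shifting over three carbons should have poor orbital overlap, so the climb was expected to cost above what a proton transfer or a polar addition would. The forecaster thought that the two methyl groups on C4 would help the heterolytic loosening of the breaking bond. It reasoned that the two enol hydroxyl groups would feed electron density into the alkene, so that O1 could carry partial negative charge as a hydroxide-like bridge. The forecaster judged that the product should be mildly lower in energy than the reactant. With such a step and a symmetric-looking four-centre arrangement, the transition state was expected to be central. The two carbon-oxygen distances were expected to be nearly equal, and the breaking one was expected to be slightly the longer, since the forecaster thought the tertiary bond the more easily loosened.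

Now the structures themselves. The whole step is `C[C:4](C)([OH:1])/[C:6](O)=[CH:7]/O>>C[C:4](C)=[C:6](O)[CH:7](O)[OH:1]`. C4-O1 breaks and C7-O1 forms. C6-C7 drops to a single bond, and C4-C6 rises to a double bond. The reacting atoms O1, C4, C6 and C7 form a ring of four atoms at the transition state, and no proton changes its place between reactant and product.

What does the geometry look like? The calculation gives C7-O1 at 2.30 Å and C4-O1 at 2.35 Å at the transition state. A word on terms is needed here: by bond order is meant the Wiberg bond order in the IAO basis, by charge the IAO charge, at B3LYP-D3(BJ)/def2-SVP on the data set's geometries. For the two bonds to oxygen the calculation gives a bond order of 0.30 for C7-O1 at the transition state and a bond order of 0.30 for C4-O1. The carbon frame shows a bond order of 1.36 for C6-C7 and a bond order of 1.37 for C4-C6. On how far each oxygen bond has come: C7-O1 has made 28% of its change in bond order, and C4-O1 has made 69% of its change in bond order. On the two as a pair: on average the two forming and breaking bonds stand at 49% of their change in bond order. As for the charges, the calculation puts -0.82 e on O1, with 0.16 e on C4 and 0.14 e on C7.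

Now your question about height, for which a convention is needed: energies are given in electronic energy at B3LYP-D3/TZVP in the gas phase, unless something else is named, and a barrier is counted from the reactant as the data set optimised it on its own. The RGD1 data set reports no path followed from this saddle point at a DFT level; it assigned the saddle point to this reaction with a trained classifier; the energies, at B3LYP-D3/TZVP, are the set's own, and the bond orders and charges are ours, at B3LYP-D3(BJ)/def2-SVP on the set's geometries. The calculation gives a barrier of 53.3 kcal/mol in electronic energy at B3LYP-D3/TZVP in the gas phase (above the reactant as the data set optimised it on its own). Between the two sides it gives a reaction energy in electronic energy at B3LYP-D3/TZVP in the gas phase (between the molecules of the two sides, each as the data set optimised it on its own) that comes to -8.6 kcal/mol. For the way back it gives a 62.0 kcal/mol reverse barrier in electronic energy at B3LYP-D3/TZVP in the gas phase (above the product as the data set optimised it on its own).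

That leaves the comparison, item by item. On the position of the saddle point: the blind forecast that the transition state would be central holds: the saddle point is central. On the forming bond: the blind forecast of 2.02 Å for C7-O1 at the transition state came out 0.28 Å too short. On the breaking bond: the forecast of 2.08 Å for C4-O1 came out 0.27 Å too short. On the barrier: the blind forecast of 42.0 kcal/mol for the barrier in electronic energy at B3LYP-D3/TZVP in the gas phase (above the reactant as the data set optimised it on its own) came out 11.3 kcal/mol too low.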